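Which bonds have to be made and broken in `C[C:7]#[N+:9][CH2-:3].CS[CH:4]=[CH2:1]>>CS[C@@H:4]1[C:7](C)=[N:9][CH2:3][CH2:1]1`?

The step drawn here, read from left to right, is a 1,3-dipolar cycloaddition of a nitrile ylide to an alkene.

Two bonds form: C7-C4 and C3-C1. As drawn, no bond breaks outright. C4-C1 drops to a single bond. The carbon-nitrogen triple bond of the left-hand molecule is drawn as a double bond in the product, and C3-N9 is drawn as a single bond on both sides.

What does the nitrile ylide bring to this? In `[CH2-:3][N+:9]#[C:7]C` the reacting atoms form a chain: C7, N9 and C3. C7 carries a methyl group and is triple-bonded to N9. N9 bears the formal positive charge and is singly bonded to C3, a methylene end with the formal negative charge.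

And the alkene? In `[CH2:1]=[CH:4]SC` the double bond joins C4 and C1, and the molecule has no formal charges. C4 carries one hydrogen and a methylthio group. C1 is a terminal methylene with two hydrogens.

Which end meets which? The carbon bearing sulfur, C4, is joined to the carbon bearing the methyl group, C7. The two methylene ends, C3 and C1, are joined to each other.

What is new in the product `CS[C@H:4]1[CH2:1][CH2:3][N:9]=[C:7]1C`? It has a five-membered ring of C4, C7, N9, C3 and C1, and it carries no formal charges. C7 now bears its methyl group and a double bond to N9. C4 bears the methylthio group and one hydrogen, and is a stereocentre as drawn. C3 and C1 are methylene groups of the ring.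

In this class two molecules meet at the saddle point; level, geometries and harmonic frequencies: B3LYP-D3(BJ)/def2-SVP, gas phase; both barriers count from the separated molecules.

Vibrations keep half a quantum each even at absolute zero: the zero-point energy; its change on the way to the saddle point goes into the barrier.

In electronic energy 4.5 kcal/mol, with zero-point energy 5.5 kcal/mol: this reaction's correction comes to +1.0 kcal/mol.

In the 104 reactions counted for this class the median correction is +1.4 kcal/mol, four in five from +1.0 kcal/mol to +1.6 kcal/mol.

A margin of 0.4 kcal/mol around the electronic barrier plus 1.4 kcal/mol took in at least four in five of these reactions: keep it for a further reaction.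

This reaction's own sum, 5.9 kcal/mol, misses the computed 5.5 kcal/mol by 0.4 kcal/mol: inside the margin.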